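Groups at the reacting atoms first, straight from the drawing: `[BH3-:7][NH3+:3].C/[N:4]=[CH:9]/c1cccc(C#N)c1>>[BH2:7][NH2:3].C[NH:4][CH2:9]c1cccc(C#N)c1`. The step drawn here, read from left to right, is a transfer of two hydrogens from an amine borane to an imine.

The amine borane `[BH3-:7][NH3+:3]` is one boron and one nitrogen joined by a single bond. B7 bears three hydrogens and a formal minus charge, and N3 bears three hydrogens and a formal plus charge. Two of those six hydrogens react: H7 on B7 and H3 on N3. The other four stay where they are drawn.

The partner `C/[N:4]=[CH:9]/c1cccc(C#N)c1` is an imine. N4 carries a methyl group and a double bond to C9, with no hydrogen on it. C9 carries one hydrogen and a benzene ring, and that ring has a cyano group meta to C9. The methyl group, the ring and the cyano group hold no atom of a changing bond.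

Two bonds break and two form. On the amine borane side, H3-N3 breaks and B7-H7 breaks. On the imine side, H3-N4 forms and H7-C9 forms. So the hydrogen from nitrogen ends on nitrogen, and the hydrogen from boron ends on carbon. C9-N4 drops to a single bond.

New on the right are the two bonds to hydrogen in `C[NH:4][CH2:9]c1cccc(C#N)c1`, a secondary amine: N4 now bears the former H3 beside its methyl group and C9, and C9 is a methylene carbon bearing the former H7, its original hydrogen, N4 and the ring. In `[BH2:7][NH2:3]`, B7 and N3 each bear two hydrogens and the formal charges are gone.

B3LYP-D3(BJ)/def2-SVP for energies, geometries and harmonic frequencies alike, ideal gases at 298.15 K and 1 atm each; in this class two molecules meet at the saddle point, and barriers count from the separated molecules. The Gibbs free energy of activation is the electronic barrier plus the changes in zero-point energy and thermal enthalpy, plus the entropy term, which is minus the temperature times the change in entropy. In electronic energy 6.6 kcal/mol, in free energy 15.8 kcal/mol: this reaction's correction comes to +9.2 kcal/mol. By itself the entropy term is +11.8 kcal/mol: two molecules that moved freely are one unit at the saddle point, and that motion is now vibration. Four in five of 51 counted reactions of the class show a correction from +9.1 kcal/mol to +11.7 kcal/mol, median +10.0 kcal/mol; here it lies inside that range. A margin of 1.7 kcal/mol around the electronic barrier plus 10.0 kcal/mol took in at least four in five of these reactions: keep it for a further reaction. For this reaction the sum is 16.6 kcal/mol, the computed barrier 15.8 kcal/mol: a gap of 0.8 kcal/mol, inside the margin. With the geometries unchanged, a better level, ωB97M-V/def2-TZVP, gives this step an electronic barrier of 13.7 kcal/mol.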